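`CC[CH:4]=[C:1]=O.CC(C)C=[C:5]=[O:8]`

Which bonds have to be made and broken among the labelled atoms C1, C4, C5 and O8 in this reaction: `CC[CH:4]=[C:1]=O.CC(C)C=[C:5]=[O:8]>>CC[C@@H:4]1[C:1](=O)[O:8]/[C:5]1=C/C(C)C`? The step drawn here, read from left to right, is a [2+2] cycloaddition of two ketenes to a 4-alkylidene beta-lactone (the diketene type).

Look at the partners one at a time. In `CC[CH:4]=[C:1]=O` you have a ketene: C1 stands in the middle, doubly bonded to C4 on one side and to an oxygen that carries no label on the other. C4 bears an ethyl group and one hydrogen. In `CC(C)C=[C:5]=[O:8]` you have another ketene: C5 stands in the middle, doubly bonded to O8 on one side and to an unlabelled carbon on the other, and that carbon bears an isopropyl group and one hydrogen.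

What do you draw between them? Two new bonds form: C4-C5 joins carbon to carbon, and C1-O8 joins the central carbon of the ethyl ketene to the oxygen of the isopropyl ketene. What becomes of the double bonds at those atoms? C4-C1 drops to a single bond, and C5-O8 drops to a single bond. Is anything lost outright? No bond breaks in this step, and a single bond remains between the atoms of each of those two pairs.

What is new in the product? It has a four-membered ring of C4, C1, O8 and C5. In that ring, C1 is a carbonyl carbon, O8 is the ring oxygen, C5 bears a double bond outside the ring to the carbon with the isopropyl group, and C4 is a stereocentre with its ethyl group and hydrogen.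

Gas phase, electronic energies, barriers from the separated molecules; the geometries come from B3LYP-D3(BJ)/def2-SVP. This step's barrier reads 22.7 kcal/mol at M06-2X/def2-TZVP and 21.0 kcal/mol at ωB97M-V/def2-TZVP, a move by -1.7 kcal/mol. Of its class 266 steps are computed alike: for them that move has a median of -0.9 kcal/mol, and eight of ten lie between -1.8 kcal/mol and -0.3 kcal/mol: this step lies inside that span. A next step of this class computed alike: its barrier at M06-2X/def2-TZVP plus the class's median, give or take 0.9 kcal/mol, is what to expect at ωB97M-V/def2-TZVP: it held in eight of ten or more of these steps. This step's own sum, 21.8 kcal/mol, misses its barrier at ωB97M-V/def2-TZVP by 0.8 kcal/mol: within the allowance.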